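`C[CH2:8]OC(N)[C:9](N)=[O:4]`

The ring of four reacting atoms at the saddle point runs through C8, C9, O4 and H8, and the bonds of this step change inside it: `C[CH2:8]OC(N)[C:9](N)=[O:4]>>C[CH:8]1OC(N)[C:9]1(N)[OH:4]`. The class of this step gathers steps that start from one molecule, drawn from two public data sets and recomputed at one level, in each of which, as here, a carbon-carbon bond forms, a hydrogen-oxygen bond forms, a carbon-hydrogen bond breaks and a carbon-oxygen double bond becomes a single bond. The sorting looks at the changing bonds and at which of them share an atom, at nothing beyond in the molecule; the members hold up to 10 non-hydrogen atoms. The reactant is an open-chain primary amide and holds no ring. Its carbonyl carbon C9 carries the doubly bonded O4 and an amino group. The third neighbour of C9 is a carbon that bears a second amino group, one hydrogen and an ether oxygen. That ether oxygen leads on to C8, the methylene carbon of an ethyl group. C8 carries the methyl group, the ether oxygen and two hydrogens, one of which is H8. C8 and C9 are linked through the ether oxygen and the carbon beside it, so a bond between them closes a ring. In the step, C8-H8 breaks, O4-H8 forms, C9-O4 drops to a single bond and C8-C9 forms. The product is an oxetane, a four-membered ring of the ether oxygen, C8, C9 and the carbon with the second amino group. C8 now bears the methyl group and one hydrogen, and C9 bears a hydroxyl group and an amino group. Reactant and product are isomers, and neither carries a formal charge. The two barriers told here count from the minimum at the reactant end of the path; in this class one molecule passes through the saddle point; all at B3LYP-D3(BJ)/def2-SVP, geometries and harmonic frequencies too, as an ideal gas at 298.15 K and 1 atm. Zero-point energy, thermal enthalpy and entropy all change on the way up; the first two changes, and minus the temperature times the third, make the electronic barrier a free energy of activation. This step's barrier goes from 76.3 kcal/mol in electronic energy to 74.9 kcal/mol in free energy: by -1.4 kcal/mol. -2.3 kcal/mol is the median correction over 96 of the class's steps, and -3.3 kcal/mol to -1.1 kcal/mol holds four in five of them; the step told here lies inside that range. For a further step of the class: its electronic barrier less 2.3 kcal/mol, margin 1.2 kcal/mol: enough in at least four of five counted steps. Checked on this step itself: 74.0 kcal/mol from the rule, 74.9 kcal/mol from the calculation, a distance of 0.9 kcal/mol, inside the margin.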